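Let us start with what is drawn on the board. We have `[OH-]`, an oxygen anion carrying one hydrogen, and `C[CH2:1][Cl:8]`, in which C1 is a methylene carbon bearing a methyl group on one side and Cl8 on the other. The whole step is `[OH-:2].C[CH2:1][Cl:8]>>C[CH2:1][OH:2].[Cl-:8]`. Two bonds change: O2-C1 forms and C1-Cl8 breaks, and the formal negative charge that begins on O2 ends on Cl8.

Before any energy goes up, we retell what one would expect from the structures alone. The forecaster reasoned that the methyl group next to the reacting carbon should push the barrier up somewhat against an unsubstituted methyl halide. The forecaster argued that the continuum should stabilise the compact anion more than a transition state whose charge would be spread over oxygen and chlorine, and that this would push the barrier up from its gas-phase value. For the reaction energy, the forecaster reasoned that a strong carbon-oxygen bond would replace a weaker carbon-chlorine bond, and that the charge should be better accommodated on the larger chloride. It thought the medium would trim the energy release but expected the step to stay strongly downhill.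

Now we need a convention for the energies: what follows is electronic energy at ωB97M-V/def2-TZVP on geometries from B3LYP-D3(BJ)/ma-def2-SVP (with p functions on hydrogen) in a conductor-like polarizable continuum model of acetonitrile wherever nothing else is named, with each barrier counted from the separated molecules; the geometries were optimised in that medium too. With that settled, the saddle point of this substitution carries a barrier in electronic energy above the separated molecules at ωB97M-V/def2-TZVP//B3LYP-D3(BJ)/ma-def2-SVP (with p functions on hydrogen) in a conductor-like polarizable continuum model of acetonitrile that comes to 9.1 kcal/mol. On the height of the climb, the blind forecast of 20.0 kcal/mol for the barrier in electronic energy above the separated molecules at ωB97M-V/def2-TZVP//B3LYP-D3(BJ)/ma-def2-SVP (with p functions on hydrogen) in a conductor-like polarizable continuum model of acetonitrile was 10.9 kcal/mol too high. Across the whole step we find a reaction energy in electronic energy between the separate, relaxed molecules of the two sides at ωB97M-V/def2-TZVP//B3LYP-D3(BJ)/ma-def2-SVP (with p functions on hydrogen) in a conductor-like polarizable continuum model of acetonitrile that comes to -47.9 kcal/mol. The blind forecast of -40.0 kcal/mol for the reaction energy in electronic energy between the separate, relaxed molecules of the two sides at ωB97M-V/def2-TZVP//B3LYP-D3(BJ)/ma-def2-SVP (with p functions on hydrogen) in a conductor-like polarizable continuum model of acetonitrile was 7.9 kcal/mol too high.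

The same saddle point can be quoted from another starting point. The two partners form a complex on the way in, and from there we get a barrier in electronic energy above the complex of the two partners at ωB97M-V/def2-TZVP//B3LYP-D3(BJ)/ma-def2-SVP (with p functions on hydrogen) in a conductor-like polarizable continuum model of acetonitrile that comes to 12.1 kcal/mol. At the level of the geometries themselves, counted from the complex of the two partners the barrier in electronic energy at B3LYP-D3(BJ)/ma-def2-SVP (with p functions on hydrogen) in a conductor-like polarizable continuum model of acetonitrile is 1.1 kcal/mol higher than counted from the separated molecules. One caution: in a basis of this size each partner borrows the other's basis functions once the two are close, which lowers the complex and the transition state by a few kcal/mol against the separated molecules (basis-set superposition).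

What remains is the level of theory on fixed geometries, and set side by side, the barrier in electronic energy above the separated molecules in a conductor-like polarizable continuum model of acetonitrile, always with the saddle point and the minima on both sides as optimised at B3LYP-D3(BJ)/ma-def2-SVP (with p functions on hydrogen), comes to 9.4 kcal/mol at B3LYP-D3(BJ)/ma-def2-SVP (with p functions on hydrogen), 10.5 kcal/mol at M06-2X/def2-TZVP, 10.5 kcal/mol at ωB97X-D/def2-TZVP and 9.1 kcal/mol at ωB97M-V/def2-TZVP.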